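I begin with the groups beside the moving part. In `c1(cc[c:6](cc1)[C:4](=[O:3])[NH:5][c:1]1oc(-c2ccccc2)cn1)F`, molecule A, C4 carries O3 and a fluorobenzene ring through C6. N5 carries H5 and C1, and C1 sits in an oxazole ring with a phenyl group on its far side. In `[cH:7]1ccnc(C(Nc2nccs2)=O)[c:11]1[NH:10][C:9](=[O:8])[CH2:12]C1CCCC1`, molecule B, C9 carries O8 and the chain carbon C12, and C12 leads on to a cyclopentane ring. N10 carries H10 and C11, and C11 sits in a pyridine ring. The ring carbon beside C11 holds another amide, and that amide ends in a thiazole ring.

Each shows a rotation around the bond from carbon to nitrogen of an N-aryl amide. What is alike? Each nitrogen holds a hydrogen and an aromatic ring carbon, and each carbonyl carbon holds an oxygen. What differs? The carbonyl carbon of A bears an aromatic ring, while that of B bears a chain carbon. The nitrogen of A bears an oxazole ring, while that of B bears a pyridine ring. The source of energies and geometries is the neural network potential OrbMol v2.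

I take molecule A first and follow the atoms around the axis. The side of O3 of molecule A is held by C1 before the turn and by H5 after the turn. At the transition state C4-N5 of molecule A comes to 1.46 Å; it is 1.39 Å before the turn and 1.39 Å after the turn. I also track the neighbouring bonds. A turn about N5-C1 of molecule A comes with the motion, and the group joined through C4-C6 of molecule A turns as well. Now I turn to the energies. Counting starts at the starting minimum, with gas-phase electronic energy. I write down a barrier of 10.0 kcal/mol for molecule A. A single starting conformer stands behind each barrier. End minus start of molecule A is 0.4 kcal/mol, too little to call one the lower. OrbMol v2 approximates ωB97M-V/def2-TZVPD.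

Now I go to the second drawing and repeat the same steps. C11 and H10 of molecule B trade places: C11 is on the side of O8 before the turn, H10 after the turn. Before the turn the torsion angle O8-C9-N10-H10 of molecule B is about 180°, at the saddle point 73°, after the turn about 20°. Before the turn the torsion O8-C9-N10-C11 of molecule B is about 0°, at the transition state -73°, after the turn about -170°. At the saddle point both groups on N10 of molecule B lean toward O8, one on each face of the carbonyl plane. C9-N10 of molecule B goes from 1.37 Å before the turn to 1.44 Å in the transition state and to 1.39 Å after the turn. At the saddle point C9-O8 of molecule B comes to 1.20 Å; it is 1.22 Å before the turn and 1.21 Å after the turn. The angle sum at N10 of molecule B reads about 350° in the transition structure, against 360° before the turn and 359° after the turn. A turn about N10-C11 of molecule B comes with the motion. The twist about N10-C11 (zero when flat) of molecule B reads about 20° in the transition state, against about 0° before the turn and about 40° after the turn. My notes now hold a climb of 16.0 kcal/mol to the saddle point for molecule B. Counted from the start, the final form of molecule B is 8.1 kcal/mol higher. I add a barrier of 7.9 kcal/mol for the way back of molecule B.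

I set the totals side by side. Molecule A passes over a barrier 6.0 kcal/mol lower than that of molecule B. I keep the whole of each drawing in view as I read that gap. The molecules differ in more than the groups next to the axis. A last caution stays with me. Each molecule has one located saddle point here, and others may exist.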